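The groups beside the turning bond are the place to begin when you ask what the turn costs in these molecules. Case A is `CCS(=O)(=O)Nc1c[c:4]([F:3])[c:5](-[c:7]2[n:1](C)c(C#N)c[cH:6]2)[cH:2]c1F`: a benzene ring tied through C5-C7 to a pyrrole ring. The benzene ring also carries an ethylsulfonylamino group and another fluorine, both away from the axis, and the pyrrole carries a cyano group on the carbon beside N1. Around C5-C7 of case A, N1 bears a methyl group, C6 bears a hydrogen, C4 bears a fluorine and C2 bears a hydrogen.

Case B is `CCN(CC)CCNC(=O)c1c(C)[nH]c(/C=C2\C(=O)Nc3c[c:15]([F:12])[c:16](-[c:14]4[c:10](C)c5c(n[cH:11]4)OCCN5)[cH:13]c32)c1C`: the benzene ring of an oxindole tied through C16-C14 to a pyridine ring. That pyridine is fused to a six-membered ring holding an oxygen and a nitrogen. At its far end the oxindole reaches through a carbon-carbon double bond to a methylated pyrrole, which bears an amide side chain ending in a diethylamino group. Of the four atoms beside the axis of case B, C10 bears a methyl group, C11 bears a hydrogen, C15 bears a fluorine and C13 bears a hydrogen.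

Set the drawings side by side. On the benzene side the axis has the same pair of neighbours in both. The difference lies across the axis: case A has a five-membered ring with its methyl group on nitrogen, and case B has a six-membered ring with its methyl group on carbon.

In each the step is the passage of two linked aromatic rings through one plane.

Every figure below comes from a single computational route.

Coordinates and energies stem from OrbMol v2, which is a neural network potential.

Follow case A first, atom by atom. In the flat form of case A C4 lines up with C6, and C2 with N1. The twist about C5-C7 of case A reads 0° at the saddle, against about 50° in the first minimum and about 50° in the second minimum. Where C4 of case A passes C6, the nearest approach is F3···H6 at 2.12 Å.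

Now walk through case B in the same order. In the flat form of case B C15 lines up with C11, and C13 with C10. The angle between the two ring planes of case B goes from about 65° in the first minimum to 6° in the transition state and to about 65° in the second minimum. At the saddle point, where C15 of case B meets C11, F12···H11 is down to 1.95 Å.

Before the energies, note where the route gets its footing.

The potential was trained to match ωB97M-V/def2-TZVPD.

Next, fix the scale.

Gas-phase electronic energy is meant, measured from the starting form.

The turn in the first drawing crosses a saddle point 4.4 kcal/mol above the start for case A, and the turn in the second demands a climb of 13.5 kcal/mol to the saddle point for case B.

Each barrier comes from one starting conformer only.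

The end of case A lies at 0.1 kcal/mol against the start, which counts as level. The end of case B lies at 0.1 kcal/mol against the start, which counts as level.

From case A to case B the barrier goes up by 9.1 kcal/mol.

Now look again at the whole of each drawing, from the sulfonyl arm of the first to the amide chain of the second.

The molecules differ in more than the groups next to the axis.

Finally, tie each figure to the single path worked out for its molecule.

A single transition state was computed for each molecule, and others may exist.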